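The ring of atoms in which the bonds change is assembled from two molecules in `[N-:6]=[N+:2]=[O:1].C[Si](C)(C)[C:9](C)=[CH2:7]>>C[Si](C)(C)[C@@:9]1(C)[N:6]=[N:2][O:1][CH2:7]1`. At the saddle point the reacting atoms form a ring of five: O1, N2 and N6 from one molecule, C7 and C9 from the other. The step drawn here, read from left to right, is a 1,3-dipolar cycloaddition of nitrous oxide to an alkene.

The structures settle the connectivity. The three-atom molecule is a chain with O1 at one end, N2 in the middle and N6 at the other end; as drawn, N2 carries a positive formal charge and N6 a negative one. The alkene has a methylene end, C7, and a substituted end, C9, which bears a methyl group and a trimethylsilyl group. Two bonds form: O1-C7 and N6-C9. The oxygen end of the chain thus joins the methylene end of the alkene, and the nitrogen end joins the substituted carbon. O1-N2 drops to a single bond, C7-C9 drops to a single bond, and the formal charges are gone from the product.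

The saddle point and the minima on both sides were optimised at B3LYP-D3(BJ)/def2-SVP, and every other level in this discussion is a single point on those geometries. What remains open concerns the energies. How high is the barrier at the level of the geometries? What do the other levels give for this same saddle point? By how much does each of them differ from the geometries' own level?

Energies are given in electronic energy at B3LYP-D3(BJ)/def2-SVP in the gas phase and a barrier is counted from the separated molecules, unless something else is named. The calculation starts from a 21.6 kcal/mol barrier at B3LYP-D3(BJ)/def2-SVP in the gas phase, in electronic energy, above the separated molecules. A change of basis set alone brings a 25.1 kcal/mol barrier at B3LYP-D3(BJ)/def2-TZVP//B3LYP-D3(BJ)/def2-SVP in the gas phase, in electronic energy, above the separated molecules. Another functional with another basis set yields a 26.2 kcal/mol barrier at M06-2X/6-311+G(d,p)//B3LYP-D3(BJ)/def2-SVP in the gas phase, in electronic energy, above the separated molecules. The remaining single point, a third functional paired with the basis set of the second level, assigns a 27.3 kcal/mol barrier at ωB97M-V/def2-TZVP//B3LYP-D3(BJ)/def2-SVP in the gas phase, in electronic energy, above the separated molecules.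

Now the energy of the whole step, from the two molecules to the closed ring. The starting entry is a -8.8 kcal/mol reaction energy at B3LYP-D3(BJ)/def2-SVP in the gas phase, in electronic energy, between the separate, relaxed molecules of the two sides. The change of basis set brings a -4.3 kcal/mol reaction energy at B3LYP-D3(BJ)/def2-TZVP//B3LYP-D3(BJ)/def2-SVP in the gas phase, in electronic energy, between the separate, relaxed molecules of the two sides. The next single point assigns the step a -14.5 kcal/mol reaction energy at M06-2X/6-311+G(d,p)//B3LYP-D3(BJ)/def2-SVP in the gas phase, in electronic energy, between the separate, relaxed molecules of the two sides. The remaining one assigns it a -12.3 kcal/mol reaction energy at ωB97M-V/def2-TZVP//B3LYP-D3(BJ)/def2-SVP in the gas phase, in electronic energy, between the separate, relaxed molecules of the two sides.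

The barriers can then be set against the geometries' own level, in the same order. For the change of basis set, from B3LYP-D3(BJ)/def2-SVP to B3LYP-D3(BJ)/def2-TZVP//B3LYP-D3(BJ)/def2-SVP the barrier, counted from the separated molecules, rises by 3.5 kcal/mol; both barriers are in electronic energy in the gas phase. For the next single point, from B3LYP-D3(BJ)/def2-SVP to M06-2X/6-311+G(d,p)//B3LYP-D3(BJ)/def2-SVP the barrier, counted from the separated molecules, rises by 4.6 kcal/mol; both barriers are in electronic energy in the gas phase. For the remaining one, from B3LYP-D3(BJ)/def2-SVP to ωB97M-V/def2-TZVP//B3LYP-D3(BJ)/def2-SVP the barrier, counted from the separated molecules, rises by 5.7 kcal/mol; both barriers are in electronic energy in the gas phase.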